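Notes to self on `C=[C:3](C)[C:5](=O)/[C:8](C)=[CH:6]/C`. Reading the drawing: the carbonyl carbon C5 sits between two alkenyl carbons. C3 carries a methyl group and a terminal methylene. C8 carries a methyl group and is double-bonded to C6, which has one hydrogen and one methyl group.

Both channels change the same bonds. C5-C3 breaks, C8-C3 forms, C5-C6 forms, and the product holds a three-membered ring of C5, C8 and C6 with the carbonyl oxygen kept on C5. In each transition state the reacting atoms C3, C5, C6 and C8 make a ring of four. Channel 2 is drawn as `C=[C:3](C)[C:5](=O)/[C:8](C)=[CH:6]/C>>C=[C:3](C)[C:8]1(C)[C:5](=O)[CH:6]1C`, with no stereo marks on the product. Channel 1 gives `C=C(C)[C@@]1(C)C(=O)[C@@H]1C`, with both ring stereocentres written out. The two channels thus make and break the same bonds, and the drawings do not tell whether their products differ. The reaction gives both enantiomers, and the hand drawn cannot explain a gap between the channels.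

What would one expect without numbers? The forecaster assumed that the two channels differ only in how the ring substituents end up arranged relative to one another, though the unmarked drawing leaves that arrangement open. On that assumption it reasoned that channel 1 would put the isopropenyl group on C8 opposite the methyl group on C6, and that channel 2 would put the two side by side. The forecaster thought that this contact would be felt only in part at the saddle point, since the ring should be partly closed there. The forecaster assumed that the electronic side would be identical in both channels. The forecaster expected that channel 1 would have the lower barrier, with a small gap.

Geometry of channel 2: the calculation gives C5-C6 at 2.39 Å and C8-C3 at 1.96 Å and C5-C3 at 2.06 Å at the transition state of channel 2. For channel 1 it gives C5-C6 at 1.61 Å and C8-C3 at 2.10 Å and C5-C3 at 1.63 Å at the transition state of channel 1. These are two quite different saddle points for one and the same list of bonds.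

On wording, by bond order is meant the Wiberg bond order in the IAO basis, at B3LYP-D3(BJ)/def2-SVP on the data set's geometries. Within channel 2: at the transition state of channel 2, C8-C3 is less advanced than C5-C3, and at the transition state of channel 2, C5-C6 is less advanced than C8-C3. Within channel 1: C5-C6 is further along than C8-C3 at the transition state of channel 1, and C5-C6 is further along than C5-C3 at the transition state of channel 1. On overall position, the transition state is central in both channels, and the mean share of their change in bond order that the three forming and breaking bonds have made at the transition state of channel 1, 45%, and that at the transition state of channel 2, 43%, are about the same. On how evenly the bonds share the change, the synchronicity at the transition state of channel 1, 0.65, is smaller than that at the transition state of channel 2, 0.74.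

Now the energies: what follows is electronic energy at B3LYP-D3/TZVP in the gas phase wherever nothing else is named, with each barrier counted from the reactant as the data set optimised it on its own. The energies are the RGD1 data set's own, at B3LYP-D3/TZVP; the set assigned each saddle point to its reaction with a trained classifier and reports no path followed from any of them at a DFT level; bond orders and charges are ours, at B3LYP-D3(BJ)/def2-SVP on the data set's geometries. On the two product sides, the reaction energy in electronic energy at B3LYP-D3/TZVP in the gas phase (between the molecules of the two sides, each as the data set optimised it on its own) on channel 1, 27.5 kcal/mol, and that on channel 2, 27.5 kcal/mol, are about the same. On which barrier is which: the blind forecast that channel 1 would have the lower barrier does not hold: the barrier in electronic energy at B3LYP-D3/TZVP in the gas phase (above the reactant as the data set optimised it on its own) on channel 1, 97.7 kcal/mol, is higher than that on channel 2, 94.8 kcal/mol. This ranks the computed saddle points, and does not show that one product is favoured over another. On the size of the gap: the blind forecast of 1.5 kcal/mol for the gap by which channel 1 would lie below the other, both barriers taken in electronic energy at B3LYP-D3/TZVP in the gas phase (above the reactant as the data set optimised it on its own), came out 4.4 kcal/mol too large. From the calculation, the barrier in electronic energy at B3LYP-D3/TZVP in the gas phase (above the reactant as the data set optimised it on its own) of channel 2 lies 2.9 kcal/mol below that of channel 1. No winner is named among these channels: the data set holds further channels from this reactant that are not told here.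

Which bond length at the transition state goes along with the barrier?

In this pair the lower barrier in electronic energy at B3LYP-D3/TZVP in the gas phase goes with the shorter C8-C3 distance at the transition state.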